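`[CuH:1]<-1<-2(<-[CH2:3]=[CH:4]1Cn1c(/c(=C/CCCC)[nH]c(=O)/c1=C/c1ccccc1OC)=O)<-[P:5](c1ccccc1[P]2(C)C)(C)C`

We start with the organic partner, an allyl group on a ring nitrogen of a cyclic diamide, held side-on to Cu1 through C3 and C4; the ring also carries a pentylidene group and a methoxybenzylidene group. Let us put the step on the board: `[CuH:1]<-1<-2(<-[CH2:3]=[CH:4]1Cn1c(/c(=C/CCCC)[nH]c(=O)/c1=C/c1ccccc1OC)=O)<-[P:5](c1ccccc1[P]2(C)C)(C)C>>[Cu:1]<-1(<-[P:5](C)(c2ccccc2[P]1(C)C)C)[C@H:4](Cn1/c(c([nH]/c(=C\CCCC)c1=O)=O)=C\c1c(OC)cccc1)[CH3:3]`. An arrow marks a ligand atom that lends electrons to the metal, and arrows from neighbouring carbons stand together for one side-on hold. In the starting complex Cu1 bears bis(dimethylphosphino)benzene, through P5 and a second phosphorus, and H1 sits on Cu1 as well. Which atoms move? As the drawing has it, C3-H1 forms, and Cu1-H1 and Cu1-C3 break. What happens here is an insertion of an alkene into a copper-hydrogen bond that leaves copper on the inner carbon. At the end of the drawing, C3 is a methyl carbon carrying the former H1.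

Now we ask what the drawing leaves open. Which carbon takes copper, and which takes H1? The direction of addition was set by the drawing and not chosen by the calculation, and the direction that puts Cu1 on C3 is not part of this account. Does the hydride go for another group of the molecule first? Whether the hydride would take another group of the molecule first was not examined. Which spin state do we assign? The complex was computed as a singlet at all three points.

Before we write any values, we note their origin on the board. The source of coordinates and energies is OrbMol v2, which is a neural network potential; OrbMol v2 approximates ωB97M-V/def2-TZVPD, and a small network trained at this level on like steps corrected geometries and energies alike. We follow H1 first. Cu1-H1 is 1.60 Å both in the first minimum and at the transition state. At the transition state C3-H1 is 1.67 Å, in the second minimum 1.10 Å. Now we turn to the alkene carbons and the metal. Cu1-C3 moves from 2.24 Å in the first minimum to 2.08 Å at the saddle and to 2.81 Å in the second minimum. C4-C3 moves from 1.35 Å through 1.42 Å at the saddle to 1.54 Å. In the second minimum Cu1-C4 reads 2.00 Å. We finish the geometry at phosphorus. At the saddle point Cu1-P5 is 2.26 Å, in the second minimum 2.38 Å.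

Then we turn to the energies. Numbers mean gas-phase electronic energy, counted from the first minimum. Going forward, we read a climb of 12.5 kcal/mol to the saddle point. The path began from a single initial conformer. The step ends 12.9 kcal/mol below its start, and we write down 25.4 kcal/mol for the reverse step. We add a caution beside these values. Zero-point energy is left out of the electronic energies, and a hydrogen moves in this step. Our board holds this step alone. Just this one step of the cycle was calculated.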